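`CC(=O)N(C)c1ccc(-[c:5]2[n:8][n:3][n:6](C)[n:4]2)cc1`

Two bonds have to break, C5-N8 and N6-N3, and C5-N4 and N3-N8 have to end up as triple bonds in this reaction: `CC(=O)N(C)c1ccc(-[c:5]2[n:8][n:3][n:6](C)[n:4]2)cc1>>CC(=O)N(C)c1ccc([C:5]#[N+:4][N-:6]C)cc1.[N:8]#[N:3]`. As drawn, from left to right, this step is a loss of dinitrogen from a 2,5-disubstituted tetrazole to a nitrile imine.

What is the reactant? It holds a five-membered ring of one carbon and four nitrogens: C5, N8, N3, N6 and N4 in that order around the ring, with N4 closing back onto C5. Which atom carries what? C5 is the ring's one carbon, and it bears a benzene ring. That benzene ring is para-disubstituted: across from the bond to C5 sits an amide nitrogen carrying a methyl group and an acetyl group. N6 bears a methyl group and is bonded to N3 and N4. N8, N3 and N4 carry no substituent at all.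

Which atoms make up the fragment that goes? N8 and N3, a neighbouring pair in the ring, already bonded to each other. Cut C5-N8 and cut N6-N3, and that pair comes away as a molecule of its own, dinitrogen, the second product. And what is left? An open chain, with the five-membered ring gone: C5 now has a triple bond to N4, N4 bears a formal positive charge, and N6, still carrying its methyl group, bears a formal negative charge. The benzene ring and the amide group are drawn the same on both sides.

Electronic energies in the gas phase, barriers from the minimum at the reactant end of the path; both levels on geometries from B3LYP-D3(BJ)/def2-SVP. This step's barrier is 44.4 kcal/mol at B3LYP-D3(BJ)/def2-SVP and 52.4 kcal/mol at ωB97M-V/def2-TZVP: it moves by +8.0 kcal/mol. Of its class 40 steps are computed alike: for them that move has a median of +7.5 kcal/mol, and eight of ten lie between +7.2 kcal/mol and +7.8 kcal/mol: this step lies over the upper end of that span. The barrier at B3LYP-D3(BJ)/def2-SVP with the class's median added came within 0.3 kcal/mol of the barrier at ωB97M-V/def2-TZVP in eight of ten or more of these steps: allow for as much on a next step of the class. For this step the sum is 51.9 kcal/mol and the barrier at ωB97M-V/def2-TZVP 52.4 kcal/mol: 0.5 kcal/mol apart, outside the allowance.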